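Question: for the loss of molecular hydrogen from `C1CC12COC2`, how high is the barrier at each of the levels applied to the same stationary points?

Answer. Start with the structures as drawn, `C1CC12C[O:9][CH2:7]2>>C1CC12C[O+:9]=[C-:7]2.[H][H]`. The reactant is a spiro compound: a three-membered carbon ring and a four-membered ring containing oxygen share one quaternary carbon. C7 is a methylene carbon of the four-membered ring. Its neighbours are the ring oxygen O9 on one side and the spiro carbon on the other, and it carries the two hydrogens H7a and H7b. Both hydrogens leave from this same carbon. C7-H7a breaks, C7-H7b breaks, and H7b-H7a forms, which gives `[H][H]` as a separate molecule. What remains is `[C-:7]1=[O+:9]CC12CC2`, where C7 has no hydrogen and is drawn with a negative formal charge, O9 is drawn with a positive formal charge, and C7-O9 rises to a double bond. The three-membered carbon ring and the second methylene group next to O9 are drawn unchanged on both sides.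

At the saddle point C7, H7a and H7b form a three-membered ring of reacting atoms, while C7-O9 lies outside that ring.

The saddle point and the minima on both sides of it were optimised at B3LYP-D3(BJ)/def2-SVP; each of the other levels is a single point on those structures. What does each of these levels give for the barrier, what for the reaction energy, and by how much does each barrier differ from that of the geometry's own level?

A convention comes in ahead of the energies: unless something else is named, an energy here is an electronic energy at B3LYP-D3(BJ)/def2-SVP in the gas phase, and a barrier is counted from the minimum at the reactant end of the path. For the barrier, the barrier in electronic energy above the minimum at the reactant end of the path in the gas phase, always with the saddle point and the minima on both sides as optimised at B3LYP-D3(BJ)/def2-SVP, comes to 85.4 kcal/mol at B3LYP-D3(BJ)/def2-SVP, 86.0 kcal/mol at B3LYP/def2-SVP, 92.2 kcal/mol at M06-2X/def2-TZVP and 89.5 kcal/mol at ωB97M-V/def2-TZVP.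

Now the energy between the two ends of the path. The geometry's own level yields a reaction energy of 71.0 kcal/mol in electronic energy between the minima at the two ends of the path at B3LYP-D3(BJ)/def2-SVP in the gas phase. With the dispersion term left out, the calculation finds a reaction energy of 70.6 kcal/mol in electronic energy between the minima at the two ends of the path at B3LYP/def2-SVP//B3LYP-D3(BJ)/def2-SVP in the gas phase. The third level has a reaction energy of 69.8 kcal/mol in electronic energy between the minima at the two ends of the path at M06-2X/def2-TZVP//B3LYP-D3(BJ)/def2-SVP in the gas phase. The fourth level returns a reaction energy of 68.4 kcal/mol in electronic energy between the minima at the two ends of the path at ωB97M-V/def2-TZVP//B3LYP-D3(BJ)/def2-SVP in the gas phase.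

The shifts against the geometry's own level come in the same order of levels. In electronic energy in the gas phase, the change from B3LYP-D3(BJ)/def2-SVP to B3LYP/def2-SVP//B3LYP-D3(BJ)/def2-SVP moves the barrier, counted from the minimum at the reactant end of the path, by 0.6 kcal/mol, which counts as about the same. In electronic energy in the gas phase, the change from B3LYP-D3(BJ)/def2-SVP to M06-2X/def2-TZVP//B3LYP-D3(BJ)/def2-SVP raises the barrier, counted from the minimum at the reactant end of the path, by 6.8 kcal/mol. In electronic energy in the gas phase, the change from B3LYP-D3(BJ)/def2-SVP to ωB97M-V/def2-TZVP//B3LYP-D3(BJ)/def2-SVP raises the barrier, counted from the minimum at the reactant end of the path, by 4.1 kcal/mol.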